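`FC(F)[C:3]#[N+:4][S-:8].C[C:1]1=[CH:6]CCCC1=O`

Two reactions stand side by side here, and the ring ketone `C[C:1]1=[CH:6]CCCC1=O` is common to both. Its carbon-carbon double bond joins C1 and C6: C1 carries a methyl group and stands next to the carbonyl carbon, while C6 carries one hydrogen and a ring methylene. The other molecule is a chain of three atoms, C3, N4 and S8, with a positive formal charge on N4 and a negative one on S8, drawn as `FC(F)[C:3]#[N+:4][S-:8]` in one reaction and `C[C:3]#[N+:4][S-:8]` in the other. The two differ at one place: C3 carries a difluoromethyl group in the difluoromethyl member and a methyl group in the methyl member. In the products `C[C@@:1]12C(=O)CCC[C@@H:6]1[S:8][N:4]=[C:3]2C(F)F` and `C[C:3]1=[N:4][S:8][C@@H:6]2CCCC(=O)[C@:1]12C`, C3 is bonded to C1 and S8 to C6, closing a ring through C1, C3, N4, S8 and C6. Two bonds form, C3-C1 and S8-C6; C3-N4 drops from a triple to a double bond, and C1-C6 drops to a single bond. The varied group stands directly on an atom that gains a bond, C3; S8, the atom that gains the other bond, lies two bonds away from C3 through N4.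

What does this one change do to the barrier? Does it reach only C3-C1, the bond at its own carbon, or also S8-C6 at the far end of the chain? Which charges on the reacting atoms differ between the members, and where does each reaction end? Unless something else is named, an energy here is an electronic energy at ωB97M-V/def2-TZVP on geometries from B3LYP-D3(BJ)/def2-SVP in the gas phase, and a barrier is counted from the separated molecules. In the calculation, from the difluoromethyl member to the methyl member the barrier in electronic energy above the separated molecules at ωB97M-V/def2-TZVP//B3LYP-D3(BJ)/def2-SVP in the gas phase goes up by 1.8 kcal/mol, from 3.5 kcal/mol to 5.3 kcal/mol.

The two saddle points come next. By bond order is meant the Wiberg bond order in the IAO basis, by charge the IAO charge, at B3LYP-D3(BJ)/def2-SVP. In the optimised structures, the transition state is early in both members. The inspection begins at C3, the carbon that carries the varied group and receives C3-C1. The calculation has lengths of 2.28 Å for C3-C1 and 2.63 Å for S8-C6 at the transition state of the difluoromethyl member, beside lengths of 2.29 Å for C3-C1 and 2.51 Å for S8-C6 at the transition state of the methyl member. The two members are about the same in the C3-C1 distance, the charge on C1 and the charge on C6, all at the transition state. The sulfur end of the chain is the next place to look. S8-C6 at the transition state of the difluoromethyl member, 2.63 Å, is longer than that bond at the transition state of the methyl member, 2.51 Å.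

What sits on the two chain atoms that gain bonds? For the carbon bearing the varied group, the charge on C3 at the transition state of the methyl member, 0.15 e, is more positive than that at the transition state of the difluoromethyl member, 0.07 e. At the sulfur, the charge on S8 at the transition state of the methyl member, 0.05 e, is more negative than that at the transition state of the difluoromethyl member, 0.08 e. Where does each reaction end? For the finished ring as computed, the reaction energy in electronic energy between the separate, relaxed molecules of the two sides at ωB97M-V/def2-TZVP//B3LYP-D3(BJ)/def2-SVP in the gas phase for the methyl member, -45.2 kcal/mol, is higher than that for the difluoromethyl member, -54.2 kcal/mol.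

Does the S8-C6 distance at the transition state go along with the barrier in this pair? In this pair the lower barrier in electronic energy above the separated molecules at ωB97M-V/def2-TZVP//B3LYP-D3(BJ)/def2-SVP in the gas phase goes with the longer S8-C6 distance at the transition state. A second pair of barriers comes from the geometry calculations. In those calculations, the barrier in electronic energy above the separated molecules at B3LYP-D3(BJ)/def2-SVP in the gas phase for the difluoromethyl member, -1.1 kcal/mol, is lower than that for the methyl member, 0.9 kcal/mol.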